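`O=[C:2]=[C:5](Cl)Cl.CC[C:7]#[C:8]C(=O)C(F)(F)F`

Start with what sits on the reacting carbons. In the ketene, C5 carries two chlorines and C2 carries the oxygen. On the alkyne, C7 bears an ethyl group and C8 bears a carbonyl group with a trifluoromethyl group on it. The reaction as drawn is `O=[C:2]=[C:5](Cl)Cl.CC[C:7]#[C:8]C(=O)C(F)(F)F>>CC[C:7]1=[C:8](C(=O)C(F)(F)F)[C:5](Cl)(Cl)[C:2]1=O`. As drawn, from left to right, this step is a [2+2] cycloaddition of a ketene with an alkyne to a cyclobutenone. The new bonds are C5-C8 and C2-C7, C5-C2 drops to a single bond, and C7-C8 is drawn triple on the left and double on the right. The product carries a four-membered ring.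

The saddle point and the minima on both sides were optimised at B3LYP-D3(BJ)/def2-SVP, and each of the other levels is a single point on those geometries. Anyone handed a barrier in a paper has to ask which level it belongs to. How far apart do these levels put this one saddle point? In which direction does each change go? Unless something else is named, barriers are counted from the separated molecules and given in electronic energy, in the gas phase, at B3LYP-D3(BJ)/def2-SVP.

Begin by taking the dispersion term off and changing the basis set: in electronic energy in the gas phase, the change from B3LYP-D3(BJ)/def2-SVP to B3LYP/6-31G(d)//B3LYP-D3(BJ)/def2-SVP raises the barrier, counted from the separated molecules, by 9.0 kcal/mol. Now put the dispersion term back on that basis set: in electronic energy in the gas phase, the change from B3LYP-D3(BJ)/def2-SVP to B3LYP-D3(BJ)/6-31G(d)//B3LYP-D3(BJ)/def2-SVP moves the barrier, counted from the separated molecules, by 0.7 kcal/mol: the two values count as about the same. Keep that functional and go to a third basis set: in electronic energy in the gas phase, the change from B3LYP-D3(BJ)/def2-SVP to B3LYP-D3(BJ)/def2-TZVP//B3LYP-D3(BJ)/def2-SVP raises the barrier, counted from the separated molecules, by 4.1 kcal/mol. Switch the functional and return to the second basis set: in electronic energy in the gas phase, the change from B3LYP-D3(BJ)/def2-SVP to M06-2X/6-31G(d)//B3LYP-D3(BJ)/def2-SVP raises the barrier, counted from the separated molecules, by 4.3 kcal/mol. Finally, take another functional on the third basis set: in electronic energy in the gas phase, the change from B3LYP-D3(BJ)/def2-SVP to ωB97M-V/def2-TZVP//B3LYP-D3(BJ)/def2-SVP raises the barrier, counted from the separated molecules, by 8.0 kcal/mol.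

Now the barriers themselves. Across these levels, the barrier in electronic energy above the separated molecules in the gas phase, always with the saddle point and the minima on both sides as optimised at B3LYP-D3(BJ)/def2-SVP, comes to 11.3 kcal/mol at B3LYP-D3(BJ)/def2-SVP, 20.3 kcal/mol at B3LYP/6-31G(d), 10.6 kcal/mol at B3LYP-D3(BJ)/6-31G(d), 15.4 kcal/mol at B3LYP-D3(BJ)/def2-TZVP, 15.6 kcal/mol at M06-2X/6-31G(d) and 19.3 kcal/mol at ωB97M-V/def2-TZVP.

What about the energy of the whole step, from the two starting molecules to the ring? The calculation assigns the step a -56.4 kcal/mol reaction energy at B3LYP-D3(BJ)/def2-SVP in the gas phase, in electronic energy, between the separate, relaxed molecules of the two sides. Next in line stands a -49.4 kcal/mol reaction energy at B3LYP/6-31G(d)//B3LYP-D3(BJ)/def2-SVP in the gas phase, in electronic energy, between the separate, relaxed molecules of the two sides. Then comes a -58.3 kcal/mol reaction energy at B3LYP-D3(BJ)/6-31G(d)//B3LYP-D3(BJ)/def2-SVP in the gas phase, in electronic energy, between the separate, relaxed molecules of the two sides. The third basis set brings a -47.7 kcal/mol reaction energy at B3LYP-D3(BJ)/def2-TZVP//B3LYP-D3(BJ)/def2-SVP in the gas phase, in electronic energy, between the separate, relaxed molecules of the two sides. The switch of functional brings a -58.1 kcal/mol reaction energy at M06-2X/6-31G(d)//B3LYP-D3(BJ)/def2-SVP in the gas phase, in electronic energy, between the separate, relaxed molecules of the two sides. The list closes with a -53.6 kcal/mol reaction energy at ωB97M-V/def2-TZVP//B3LYP-D3(BJ)/def2-SVP in the gas phase, in electronic energy, between the separate, relaxed molecules of the two sides.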